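Let us start with what the board shows us. On the left stands `CC[CH:4]=[N+:3]=[N-:6]`: an ethyl group sits on C4, and C4 is joined to N3, which is joined to the end nitrogen N6. Its partner is `COC(OC)[C:7]#[CH:9]`: C9 carries a hydrogen, and C7 carries a carbon bearing two methoxy groups.

The three atoms C4, N3 and N6 must meet the two carbons of the triple bond, so a five-membered ring closes. Two bonds form, and there are two ways to pair the atoms. The path named substituted carbon at nitrogen is `CC[CH:4]=[N+:3]=[N-:6].COC(OC)[C:7]#[CH:9]>>CC[C@@H:4]1[N:3]=[N:6][C:7](C(OC)OC)=[CH:9]1`. Here C4-C9 forms and N6-C7 forms, and the ring holds C7, with its methoxy-bearing carbon, next to N6. The path named substituted carbon at carbon is `CC[CH:4]=[N+:3]=[N-:6].COC(OC)[C:7]#[CH:9]>>CC[C@H:4]1[N:3]=[N:6][CH:9]=[C:7]1C(OC)OC`. Here C4-C7 forms and N6-C9 forms, and the ring holds C7 next to C4. On both paths C7-C9 is drawn triple on the left and double on the right, and C4-N3 is drawn double on the left and single on the right.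

Which pairing should come with the lower barrier? From the structures one would expect C4 to be the nucleophilic end of the dipole. The forecaster reasoned that the empty orbital of the alkyne would be larger at the unsubstituted C9, and that C4 would bond there. The forecaster argued that joining C4 to C7 would bring two substituted centres together in the forming bond. The forecaster expected that the substituted carbon at nitrogen path would have the lower barrier.

The level is ωB97M-V/def2-TZVP//B3LYP-D3(BJ)/def2-SVP in the gas phase, the energies are given in electronic energy and a barrier is counted from the separated molecules, unless something else is named. On the two barriers, the blind forecast that the substituted carbon at nitrogen path would have the lower barrier does not hold: the barrier in electronic energy above the separated molecules at ωB97M-V/def2-TZVP//B3LYP-D3(BJ)/def2-SVP in the gas phase on the substituted carbon at carbon path, 11.2 kcal/mol, and that on the substituted carbon at nitrogen path, 12.2 kcal/mol, are about the same. Set side by side, the barrier in electronic energy above the separated molecules at ωB97M-V/def2-TZVP//B3LYP-D3(BJ)/def2-SVP in the gas phase of the substituted carbon at nitrogen path and that of the substituted carbon at carbon path lie 1.0 kcal/mol apart, which counts as about the same. The substituted carbon at carbon path and the substituted carbon at nitrogen path lie too close to name a winner.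

For the two rings as products, the reaction energy in electronic energy between the separate, relaxed molecules of the two sides at ωB97M-V/def2-TZVP//B3LYP-D3(BJ)/def2-SVP in the gas phase on the substituted carbon at carbon path, -62.5 kcal/mol, is lower than that on the substituted carbon at nitrogen path, -60.9 kcal/mol.

Now we go back to the saddle points, where the reacting atoms form a ring of five atoms on both paths. The charges are IAO charges and the bond orders are of Wiberg's kind, in the IAO basis, at B3LYP-D3(BJ)/def2-SVP. The transition state is early in both paths. The two paths are about the same in the mean share of their change in bond order that the two forming bonds have made, the charge on C4 and the charge on N6, all at the transition state.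

Next we ask about the synchronicity of each path. Here the synchronicity at the transition state of the substituted carbon at nitrogen path, 0.82, is smaller than that at the transition state of the substituted carbon at carbon path, 0.89.

We then turn to the two alkyne carbons, C7 and C9, at each saddle point. We find a charge of -0.10 e on C7 at the transition state of the substituted carbon at carbon path and a charge of -0.23 e on C9. Beside these stand a charge of -0.08 e on C7 at the transition state of the substituted carbon at nitrogen path and a charge of -0.23 e on C9.

Finally we write a second pair of barriers on the board: the barrier in electronic energy above the separated molecules at B3LYP-D3(BJ)/def2-SVP in the gas phase on the substituted carbon at nitrogen path, 8.9 kcal/mol, is higher than that on the substituted carbon at carbon path, 7.7 kcal/mol.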